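`CC(C)[N:1]=[N+:8]=[N-:2].NC(=O)[CH:5]=[CH2:4]`

Student: How high is the barrier for this azide adding to acrylamide, and how far does the number depend on the level at which it is evaluated?

Tutor: Start with the ring of five reacting atoms at the saddle point: N1, N8, N2, C4 and C5. The azide is `CC(C)[N:1]=[N+:8]=[N-:2]`, with the isopropyl group on N1 and the formal negative charge on N2. The alkene is `NC(=O)[CH:5]=[CH2:4]`, where C5 carries the amide group and C4 is the methylene end. Two new bonds are needed. N1-C5 forms, and N2-C4 forms. In the same step C5-C4 drops to a single bond, and so does N1-N8. The product is `CC(C)[N:1]1[N:8]=[N:2][CH2:4][C@H:5]1C(N)=O`, in which the amide-bearing carbon is bonded to the nitrogen that holds the isopropyl group. In the transition state the amide carbonyl group is s-trans to the reacting C5-C4 double bond.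

Now to your question. The saddle point and the minima on both sides were optimised once, at B3LYP-D3(BJ)/def2-SVP, and every other level named below is a single point on those structures. A word on conventions: energies are given in electronic energy at B3LYP-D3(BJ)/def2-SVP in the gas phase, unless something else is named, and a barrier is counted from the separated molecules. What does the geometry's own level give for the climb? The answer is a 10.6 kcal/mol barrier in electronic energy above the separated molecules at B3LYP-D3(BJ)/def2-SVP in the gas phase. For the whole step the same calculation finds a reaction energy in electronic energy between the separate, relaxed molecules of the two sides at B3LYP-D3(BJ)/def2-SVP in the gas phase that comes to -28.8 kcal/mol.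

What comes of keeping the name of the method and exchanging the basis set? On the optimised structures one obtains a 9.9 kcal/mol barrier in electronic energy above the separated molecules at B3LYP-D3(BJ)/6-31G(d)//B3LYP-D3(BJ)/def2-SVP in the gas phase. As for the difference, set against B3LYP-D3(BJ)/def2-SVP, B3LYP-D3(BJ)/6-31G(d)//B3LYP-D3(BJ)/def2-SVP moves the barrier, counted from the separated molecules, by 0.8 kcal/mol, which counts as about the same, both in electronic energy in the gas phase.

Next comes a level with another name altogether. Here the single points yield a 16.5 kcal/mol barrier in electronic energy above the separated molecules at M06-2X/6-311+G(d,p)//B3LYP-D3(BJ)/def2-SVP in the gas phase, and set against B3LYP-D3(BJ)/def2-SVP, M06-2X/6-311+G(d,p)//B3LYP-D3(BJ)/def2-SVP raises the barrier, counted from the separated molecules, by 5.9 kcal/mol, both in electronic energy in the gas phase.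

Two levels remain, and they share a basis set. With one of them the step has a 19.2 kcal/mol barrier in electronic energy above the separated molecules at ωB97X-D/def2-TZVP//B3LYP-D3(BJ)/def2-SVP in the gas phase; in the comparison, set against B3LYP-D3(BJ)/def2-SVP, ωB97X-D/def2-TZVP//B3LYP-D3(BJ)/def2-SVP raises the barrier, counted from the separated molecules, by 8.6 kcal/mol, both in electronic energy in the gas phase. With the other the computed value is a 17.5 kcal/mol barrier in electronic energy above the separated molecules at ωB97M-V/def2-TZVP//B3LYP-D3(BJ)/def2-SVP in the gas phase, and set against B3LYP-D3(BJ)/def2-SVP, ωB97M-V/def2-TZVP//B3LYP-D3(BJ)/def2-SVP raises the barrier, counted from the separated molecules, by 6.9 kcal/mol, both in electronic energy in the gas phase.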